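I start where the forecaster started. It saw the structures, the level, the medium and the bonds that change. It saw no number of the calculation. So I look at the drawing first.

`C[C@H](C[Si](C)(C)C)[c:2]1[n:4][s:9][c:7](=O)[o:1]1>>C[C@H](C[Si](C)(C)C)[C:2]#[N+:4][S-:9].O=[C:7]=[O:1]`

The step drawn here, read from left to right, is a loss of carbon dioxide from a 1,3,4-oxathiazol-2-one to a nitrile sulfide.

The ring has five atoms: C2, N4, S9, C7 and O1. N4 stands between C2 and S9. C7 holds a second oxygen outside the ring. C2 holds the side chain with the trimethylsilyl group. Two ring bonds break: C2-O1 and S9-C7. C7 leaves with both its oxygens, so carbon dioxide departs and C2, N4 and S9 remain as a chain. That much I can read without help.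

Now I follow the forecaster. The forecaster reasoned that the step would have to pay for two breaking bonds. The forecaster thought the bonding of the products would be only partly developed at the saddle point. It judged that the side chain on C2 would change little. The forecaster thought this ring would need strong heating to fragment. The forecaster inferred its barrier from these points. One would expect C2-O1 to lengthen from a short ring distance. S9-C7 should stretch to the greater of the two distances. The forecaster pictured both bonds as only partly broken and the carbon dioxide fragment as still bent. It concluded that the transition state would be central.

Now the calculation. How long is each breaking bond at the saddle point? I take C2-O1 now. In the calculation, the path opens with a C2-O1 distance of 1.37 Å at the reactant end of the path, and the saddle point has a C2-O1 distance of 2.06 Å at the transition state. The forecast of 1.85 Å for C2-O1 was 0.21 Å too short.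

Next I take the sulfur side. The optimised path has an S9-C7 distance of 1.79 Å at the reactant end of the path, then an S9-C7 distance of 2.15 Å at the transition state. The forecast of 2.35 Å for S9-C7 was 0.20 Å too long.

I need one convention now. Bond orders are Wiberg bond orders in the IAO basis and charges are IAO charges, at B3LYP-D3(BJ)/def2-SVP. I read C2-O1 with a bond order of 0.26 at the transition state and S9-C7 with a bond order of 0.56. I also read C2-N4 with a bond order of 2.29 and C7-O1 with a bond order of 1.52. How far has each breaking bond come? C2-O1 has made 75% of its change in bond order. S9-C7 has made 47% of its change in bond order. On average the two breaking bonds stand at 61% of their change in bond order. The blind forecast that the transition state would be central does not hold: the transition state is late.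

I turn to the sequence. Along the path the bonds change in one stage, and along the path C2-O1 changes before S9-C7. The saddle point has a single imaginary frequency of 397i cm-1. C2-O1 makes up 66% of the stretching of the two breaking bonds in the imaginary mode, and S9-C7 makes up 34% of the stretching of the two breaking bonds in the imaginary mode.

Where does the charge sit? The computed path has a charge of -0.30 e on O1 at the reactant end of the path, then a charge of -0.45 e on O1 at the transition state. Sulfur next: I find a charge of 0.34 e on S9 at the reactant end of the path, then a charge of 0.11 e on S9 at the transition state. The departing carbon has a charge of 0.36 e on C7 at the reactant end of the path, then a charge of 0.50 e on C7 at the transition state.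

Now the energy. What follows is free energy (harmonic, 1 M) at ωB97M-V/def2-TZVP on geometries from B3LYP-D3(BJ)/def2-SVP in the gas phase wherever nothing else is named, with each barrier counted from the reactant at its lowest located minimum. The balance of the whole step is a reaction energy in free energy (harmonic, 1 M) between the separate, relaxed molecules of the two sides at ωB97M-V/def2-TZVP//B3LYP-D3(BJ)/def2-SVP in the gas phase that comes to 9.2 kcal/mol.

I put a medium around the molecule next. Going from the gas phase to a conductor-like polarizable continuum model of acetonitrile at B3LYP-D3(BJ)/def2-SVP, in electronic energy, lowers the barrier, counted from the reactant at its lowest located minimum, by 2.1 kcal/mol. Going from the gas phase to a conductor-like polarizable continuum model of toluene at B3LYP-D3(BJ)/def2-SVP, in electronic energy, lowers the barrier, counted from the reactant at its lowest located minimum, by 1.1 kcal/mol.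

One question remains. How high is the pass? Keeping the structures of the saddle point and of the minima on both sides as B3LYP-D3(BJ)/def2-SVP gave them, the barrier in free energy (harmonic, 1 M) above the reactant at its lowest located minimum in the gas phase is 29.4 kcal/mol at B3LYP-D3(BJ)/def2-SVP, 28.6 kcal/mol at B3LYP-D3(BJ)/def2-TZVP, 35.1 kcal/mol at PBE0-D3(BJ)/def2-SVP, 35.7 kcal/mol at PBE0-D3(BJ)/def2-TZVP and 35.6 kcal/mol at ωB97M-V/def2-TZVP. The blind forecast of 33.0 kcal/mol for the barrier in free energy (harmonic, 1 M) above the reactant at its lowest located minimum at ωB97M-V/def2-TZVP//B3LYP-D3(BJ)/def2-SVP in the gas phase was 2.6 kcal/mol too low.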